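At the reactant end of the path no bond has started to change, and the atoms stand as the left-hand side of the drawn reaction has them. The reaction is `C1CO[B:6]([CH2:5][CH:9]=[CH2:2])O1.FC(F)(F)[CH:7]=[O:8]>>FC(F)(F)[C@@H:7]([CH2:2][CH:9]=[CH2:5])[O:8][B:6]1OCCO1`. The step drawn here, read from left to right, is an allylboration of an aldehyde.

The first molecule, `[CH2:2]=[CH:9][CH2:5][B:6]1OCCO1`, is a cyclic boronic ester. B6 is a member of a five-membered ring, closed by two oxygen atoms and two methylene carbons, and its third bond goes to the allyl group. That chain runs from the methylene carbon C5 on boron through the methine carbon C9 to the terminal methylene carbon C2, with the double bond drawn between C9 and C2. The second molecule, `[O:8]=[CH:7]C(F)(F)F`, is trifluoroacetaldehyde: the carbonyl carbon C7 carries one hydrogen and the trifluoromethyl group, and O8 is its carbonyl oxygen. The trifluoromethyl group thus stands directly on a reacting atom. The chain carbons carry hydrogen atoms and no other substituent: two on C5, one on C9 and two on C2. B6 bears the two ring oxygen atoms, and these stay on it through the step.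

Two bonds form in this step: C2-C7 joins the terminal carbon of the allyl group to the carbonyl carbon, and B6-O8 joins boron to the carbonyl oxygen. One bond breaks: C5-B6, the link of the allyl group to boron. Three further bonds change their order. C9-C5 rises to a double bond, C2-C9 drops to a single bond, and O8-C7 drops to a single bond. The allyl group is transposed: the carbon that bonds to C7 is C2, the atom at the opposite end of the chain from boron.

The product, `[CH2:5]=[CH:9][CH2:2][C@@H:7]([O:8][B:6]1OCCO1)C(F)(F)F`, keeps the five-membered ring, and B6 is now bound to three oxygen atoms. C7 is a stereocentre as drawn, bearing hydrogen, the trifluoromethyl group, O8 and C2. The chain on C7 ends in C5, a terminal methylene carbon double-bonded to C9.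

At the saddle point the reacting atoms B6, C5, C9, C2, C7 and O8 form a ring of six atoms, in a boat shape. The drawn structures settle which bonds change; how far each has come at the saddle point is a question for the path itself.

A bond's progress is the share made of its change in Wiberg bond order from end to end of the path; the energies, electronic, in the gas phase, at B3LYP-D3(BJ)/def2-SVP, count from the complex of the two partners. 10.8 kcal/mol up to the saddle point, -43.6 kcal/mol from end to end of the path. The saddle point in numbers: C2-C7 2.38 Å (bond order 0.24), B6-O8 1.62 Å (bond order 0.59) and C5-B6 1.69 Å (bond order 0.75). The 67 steps of its class, computed alike, have a median of 38% for how far the three forming and breaking bonds have come at the saddle point, and eight of ten lie between 29% and 45%; here it is 33% on the mean: this step lies inside that span. These steps split at their median reaction energy, -36.4 kcal/mol: the more downhill half has its saddle points at a median of 34%, the other half at 43%: in this class the bonds have come less far at the saddle points of the more downhill steps; this step is of the more downhill half. Three classes computed alike, in the order of their median reaction energies, each with that median and with the median of how far the bonds have come at its saddle points: this step's class, 67 steps: -36.4 kcal/mol, 38%; a hetero-Diels-Alder reaction of a heterodiene with an alkene, 165 steps: -29.0 kcal/mol, 35%; a four-electron ring opening of a 1-azetine, 284 steps: -6.2 kcal/mol, 46%. Within 9 points of the median of this step's class: there lie eight of ten or more of its steps, and so much a next step of the class has to allow for; less far the more downhill that next step is.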